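The reaction `[CH2:2]=[N+:8]=[N-:7].O=C1N(C2CC2)C(=O)[CH:6]=[CH:9]1>>O=C1N(C2CC2)C(=O)[C@@H:6]2[N:7]=[N:8][CH2:2][C@H:9]12` has to make the new bonds C2-C9 and N7-C6, while C2-N8 and C9-C6 each drop to a single bond. The step drawn here, read from left to right, is a 1,3-dipolar cycloaddition of a diazo compound to an alkene. One reactant, `[CH2:2]=[N+:8]=[N-:7]`, is diazomethane, a chain of three heavy atoms: the methylene carbon C2, bound to the central nitrogen N8, which is bound in turn to the terminal nitrogen N7. Both links of this chain are drawn as double bonds. N8 carries a formal positive charge, N7 carries a formal negative charge, and C2 bears two hydrogens. The other reactant, `O=C1[CH:9]=[CH:6]C(=O)N1C1CC1`, is a maleimide, with a ring of five atoms made up of the ring nitrogen, two carbonyl carbons and the alkene carbons C6 and C9. A cyclopropyl group stands on the ring nitrogen. Each of C6 and C9 bears one hydrogen and one carbonyl carbon, and the two are joined by the double bond of the ring. The new bonds tie the ends of the chain to the alkene carbons, C2 to C9 and N7 to C6, and N8 gains no new partner. At the saddle point, the reacting atoms C2, N8, N7, C6 and C9 make up a ring of five atoms. The product, `O=C1[C@H:9]2[CH2:2][N:8]=[N:7][C@H:6]2C(=O)N1C1CC1`, holds a new ring of five atoms, closed through C2, C9, C6, N7 and N8 and fused to the imide ring at C6 and C9. In this ring, C2 bears two hydrogens, C6 and C9 each bear one hydrogen and are drawn as stereocentres, and N7 and N8 are joined by a double bond and carry no formal charge. Both barriers count from the separated molecules, at B3LYP-D3(BJ)/def2-SVP in the gas phase, with geometries and harmonic frequencies of that level; in this class two molecules meet at the saddle point. The energy that vibrations keep at absolute zero, the zero-point energy, differs between starting point and saddle point: that difference is added. 4.4 kcal/mol in electronic energy, 6.2 kcal/mol with zero-point energy: a correction of +1.8 kcal/mol. In the 641 reactions counted for this class the median correction is +1.6 kcal/mol, four in five from +1.2 kcal/mol to +2.0 kcal/mol. For a further reaction of the class: its electronic barrier plus 1.6 kcal/mol, margin 0.4 kcal/mol: enough in at least four of five counted reactions. This reaction's own sum, 6.0 kcal/mol, misses the computed 6.2 kcal/mol by 0.2 kcal/mol: inside the margin.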